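`Cl[c:6]1o[cH:7][cH:5][cH:1]1.C1COC([CH:8]=[O:4])O1`

Start with what stays the same in both reactions. The partner is always `[O:4]=[CH:8]C1OCCO1`, and you keep your eye on its carbonyl group, C8 and O4. The other molecule is always a five-membered ring holding one oxygen atom, and it reacts through C6 and C7, the two ring carbons next to that oxygen. Here is the chloro case as drawn: `Cl[c:6]1o[cH:7][cH:5][cH:1]1.C1COC([CH:8]=[O:4])O1>>Cl[C@@:6]12O[C@@H:7]([CH:5]=[CH:1]1)[C@@H:8](C1OCCO1)[O:4]2`. Read it through and you see that two bonds form, C7-C8 and C6-O4. C8-O4 drops to a single bond, and C5-C1 rises to a double bond.

Now, what differs? Only the group on C6: the chloro member starts from `Cl[c:6]1[cH:1][cH:5][cH:7]o1`, the methoxy member from `CO[c:6]1[cH:1][cH:5][cH:7]o1`. Where does that group sit relative to the reacting atoms? Directly on one of them: C6-O4 is a new bond. That leaves you two questions. What happens to the barrier, and what happens at the transition state?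

Before any energy, you need the convention: unless something else is named, an energy here is an electronic energy at ωB97M-V/def2-TZVP on geometries from B3LYP-D3(BJ)/def2-SVP in the gas phase and a barrier is counted from the separated molecules. Take the barrier, then. In the calculation, going from the methoxy member to the chloro member raises the barrier in electronic energy above the separated molecules at ωB97M-V/def2-TZVP//B3LYP-D3(BJ)/def2-SVP in the gas phase by 9.2 kcal/mol, from 8.4 kcal/mol to 17.6 kcal/mol.

Turn to the transition states, and keep one definition in mind: by bond order is meant the Wiberg bond order in the IAO basis, by charge the IAO charge, at B3LYP-D3(BJ)/def2-SVP. The group stands on C6. The bond to ask about is C6-O4. How far has it come in each member? Here, the share of its change in bond order that C6-O4 has made at the transition state of the chloro member, 33%, is larger than that at the transition state of the methoxy member, 23%. And the other new bond, at the far end of the ring? For that end, the two members are about the same in the share of its change in bond order that C7-C8 has made, the charge on C7 and the charge on C8, all at the transition state.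

Which bond is further along inside each member? You can read it off member by member: C7-C8 is further along than C6-O4 at the transition state of the methoxy member, and C7-C8 is further along than C6-O4 at the transition state of the chloro member. Where on the path do these saddle points sit? The answer is that the transition state is central in both members.

Next, look at the charges on the two atoms of C6-O4. At the carbon end, the charge on C6 at the transition state of the chloro member, 0.26 e, is more negative than that at the transition state of the methoxy member, 0.48 e. At the oxygen end, the charge on O4 at the transition state of the methoxy member, -0.59 e, is more negative than that at the transition state of the chloro member, -0.53 e.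

Where does the step end? The calculation has the reaction energy in electronic energy between the separate, relaxed molecules of the two sides at ωB97M-V/def2-TZVP//B3LYP-D3(BJ)/def2-SVP in the gas phase for the chloro member, -4.7 kcal/mol, is higher than that for the methoxy member, -10.0 kcal/mol.

Here is a second view of the barrier, and you can judge for yourself how it compares: the barrier in electronic energy above the separated molecules at B3LYP-D3(BJ)/def2-SVP in the gas phase for the chloro member, 14.6 kcal/mol, is higher than that for the methoxy member, 4.5 kcal/mol.

Now put the two threads side by side. Does the barrier go along with the share of its change that C6-O4 has made at the transition state?

In this pair the lower barrier in electronic energy above the separated molecules at ωB97M-V/def2-TZVP//B3LYP-D3(BJ)/def2-SVP in the gas phase goes with the smaller share of its change in bond order that C6-O4 has made at the transition state.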